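At the reactant end of the path, before any bond has started to change, two intact molecules are present, an amine borane and a ketone, and the whole change is drawn as `CC[NH+:3](CC)[BH3-:6].C[C:8](C(F)(F)F)=[O:2]>>CC[N:3](CC)[BH2:6].C[C@@H:8](C(F)(F)F)[OH:2]`. The step drawn here, read from left to right, is a transfer of two hydrogens from an amine borane to a carbonyl group.

The amine borane is `CC[NH+:3](CC)[BH3-:6]`. Its nitrogen, N3, carries two ethyl groups, the hydrogen H3 and the boron B6, four substituents in all, and it bears the formal positive charge. B6 bears the formal negative charge and carries three hydrogens besides N3; one of these hydrogens is named H6, and it is the one that moves. So the two travelling hydrogens sit on neighbouring atoms joined by B6-N3, one on nitrogen and one on boron.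

The ketone is `C[C:8](C(F)(F)F)=[O:2]`. Its carbonyl carbon, C8, carries a methyl group and a trifluoromethyl group, and it is joined to the oxygen O2 by the double bond C8-O2. O2 carries nothing else. The three fluorines stand on the carbon next to C8, and the two atoms that take up the hydrogens are neighbours as well.

Two bonds form: H3-O2 joins the hydrogen from nitrogen to the carbonyl oxygen, and H6-C8 joins the hydrogen from boron to the carbonyl carbon. Two bonds break: H3-N3 and B6-H6. In the same step C8-O2 drops to a single bond. B6-N3 is drawn as a single bond on both sides of the arrow.

The product end holds two neutral molecules. One is `CC[N:3](CC)[BH2:6]`: N3 keeps its two ethyl groups, B6 keeps the two hydrogens that stay in place, and each of these two atoms now has three substituents and no formal charge. The other is `C[C@@H:8](C(F)(F)F)[OH:2]`, a secondary alcohol: C8 carries the methyl group, the trifluoromethyl group, the former H6 and O2, four different substituents, and it is drawn with a defined configuration, while O2 carries the former H3. None of the ethyl, methyl or trifluoromethyl groups has a bond that changes.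

How far a bond has come means the share that it has made of its change in Wiberg bond order between the path's two ends; energies are electronic, at B3LYP-D3(BJ)/def2-SVP, in the gas phase, counted from the complex of the two partners. This step's barrier is 6.5 kcal/mol and its reaction energy -20.0 kcal/mol. At the saddle point H3-O2 measures 1.46 Å (bond order 0.22), H6-C8 measures 1.37 Å (bond order 0.42), H3-N3 measures 1.10 Å (bond order 0.66) and B6-H6 measures 1.38 Å (bond order 0.49). On the mean the four forming and breaking bonds have come 35% of their way at the saddle point; the 97 steps of its class computed alike show a median of 38%, eight of ten between 35% and 41%: this step lies at the lower edge of that span, within a point of its end. Up to a reaction energy of -15.3 kcal/mol, their median, these steps make up the more downhill half, with saddle points at a median of 38%; the other half at 39%: within a point of each other: in this class the two halves do not part; this step is of the more downhill half. Three classes, computed alike and ordered by their median reaction energies, each with that median and, behind it, the median of how far the bonds have come at its saddle points: 405 steps of the kind a 1,3-dipolar cycloaddition of a sulfine (a thiocarbonyl oxide) to an alkyne: -57.5 kcal/mol, 30%; this step's own class, 97 steps: -15.3 kcal/mol, 38%; 284 steps of the kind a four-electron ring opening of a 1-azetine: -6.2 kcal/mol, 46%. In this step's class the bonds have come within 3 points of the class's median in eight of ten or more of the steps: so much to allow for on a next step of the class. At the more reliable ωB97M-V/def2-TZVP the median reaction energy for the 1,3-dipolar cycloaddition of a sulfine to an alkyne would be about -50 kcal/mol in place of -57.5 kcal/mol.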